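Take the groups on the reacting atoms as the structures draw them: `N#CC[N:4]=[N+:9]=[N-:1].C=CC[CH:6]=[CH2:5]>>C=CC[C@H:6]1[N:4](CC#N)[N:9]=[N:1][CH2:5]1`. The step drawn here, read from left to right, is a 1,3-dipolar cycloaddition of an azide to an alkene.

What is each molecule? The left-hand molecule is an azide, a chain of three nitrogens, N4, N9 and N1, with a cyanomethyl group on N4: a methylene carbon that carries the cyano group. N9, in the middle of the chain, bears the formal positive charge, and N1, at the free end, bears the formal negative charge. The right-hand molecule is a chain of five carbons with a double bond at each end. Which of the two double bonds reacts? The one between C6 and C5. C5 is a bare methylene end with two hydrogens. C6 carries one hydrogen and an allyl group, whose own double bond takes no part in the step and stands unchanged in the product.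

Which bonds change? Two bonds form, and both join the two molecules: N4-C6 and N1-C5. Look at how the ends pair up: you link the nitrogen bearing the cyanomethyl group to the carbon bearing the allyl group, and the bare nitrogen end to the bare methylene end. N4-N9 drops to a single bond, and C6-C5 drops to a single bond.

What is new in the product? You now have an uncharged five-membered ring of C6, N4, N9, N1 and C5, with a double bond between N9 and N1. N4 bears the cyanomethyl group and single bonds to N9 and C6. C6 is a stereocentre bearing the allyl group and one hydrogen.

The geometries come from B3LYP-D3(BJ)/def2-SVP; the barriers, electronic energies in the gas phase, count from the separated molecules. At M06-2X/def2-TZVP this step's barrier is 21.2 kcal/mol, at ωB97M-V/def2-TZVP 18.7 kcal/mol: a move by -2.5 kcal/mol. The class's own record, 443 steps computed alike: a median move of -2.4 kcal/mol, eight of ten from -2.7 kcal/mol to -1.9 kcal/mol: this step lies inside that span. For a next step of this class computed alike: add the class's median to the barrier at M06-2X/def2-TZVP and allow for 0.5 kcal/mol: so near the sum came to the barrier at ωB97M-V/def2-TZVP in eight of ten or more of these steps. Tried on this step: 18.8 kcal/mol expected, 18.7 kcal/mol found at ωB97M-V/def2-TZVP: off by 0.1 kcal/mol, inside the allowance.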